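How far does the barrier of a step like this one shift between two kinds of calculation, and what should I allow for on the next step of its kind?

Begin with the groups on and next to the reacting atoms, as drawn in `C/[C:2](N)=[CH:4]/C[CH:1]=O>>C[CH:2](N)[CH:4]1C[C:1]1=O`.

The class of this step gathers steps that start from one molecule, drawn from a public data set and recomputed alike, in each of which, as here, a carbon-carbon bond forms, a carbon-hydrogen bond forms, a carbon-hydrogen bond breaks and a carbon-carbon double bond becomes a single bond. Membership goes by the changing bonds and by which of them share an atom, not by what else the molecule bears; the largest member has 9 non-hydrogen atoms.

The reactant is an open-chain aldehyde with an amino group on a carbon-carbon double bond. C2 bears that amino group and a methyl group, and it is doubly bonded to C4. C4 bears one hydrogen and a methylene group, and that methylene group joins it to C1, the aldehyde carbon, which bears the carbonyl oxygen and the hydrogen H1.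

H1 passes from C1 to C2: the C1-H1 bond breaks and the C2-H1 bond forms. A new bond between the carbons, C1-C4, forms, and C2-C4 drops to a single bond.

The product is a cyclopropanone with a ring of three carbons: C1, C4 and the methylene carbon. C1 is the ketone carbon of that ring, C4 bears C2 as a side chain, and C2 now bears the former H1.

The geometries come from B3LYP-D3(BJ)/def2-SVP; the barriers, electronic energies in the gas phase, count from the minimum at the reactant end of the path. From B3LYP/def2-SVP to B3LYP-D3(BJ)/def2-SVP this step's barrier goes from 69.4 kcal/mol to 68.9 kcal/mol: by -0.5 kcal/mol. In its class, 53 steps computed alike, the same change comes to +0.1 kcal/mol in the median and to between -0.6 kcal/mol and +0.7 kcal/mol in eight of ten: this step lies inside that span. The class's median move is small, +0.1 kcal/mol, so it is the allowance that counts; for a next step computed alike expect the barrier at B3LYP-D3(BJ)/def2-SVP within 0.7 kcal/mol of its barrier at B3LYP/def2-SVP plus the class's median: in the class itself that held for eight of ten or more of the steps. On this step itself the barrier at B3LYP/def2-SVP lies 0.5 kcal/mol from the one at B3LYP-D3(BJ)/def2-SVP; the median added brings it to 69.5 kcal/mol, 0.6 kcal/mol away: within the allowance; for this one step adding the median widens the miss. This step is itself among the 53 steps counted.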